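At the reactant end of the path every bond is still as drawn on the left of this step: `C[C:4]1=[C:1](C)[C@@H:6](C(F)(F)F)[C:3]1=O>>C[C:4](/[C:1](C)=[CH:6]\C(F)(F)F)=[C:3]=O`. The step drawn here, read from left to right, is an electrocyclic ring opening of a cyclobutenone to a vinylketene.

Start on the left, with `C[C:4]1=[C:1](C)[C@@H:6](C(F)(F)F)[C:3]1=O`. Four carbons make up a four-membered ring, joined in the order C4, C1, C6, C3 and back to C4. Between C4 and C1 the ring holds its carbon-carbon double bond. C3 is the ketone carbon, with its oxygen doubly bonded and outside the ring. C6 is the one saturated carbon of the ring.

What sits on these atoms is easy to list. C4 carries a methyl group, and C1 carries a methyl group too. C6 carries one hydrogen and a trifluoromethyl group, and it is the one stereocentre of the molecule as drawn. C3 carries its oxygen and has its two ring neighbours, and nothing else. The trifluoromethyl group therefore stands directly on one end of the bond that will go, and the two methyl groups stand on the two alkene carbons.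

Now the right side, `C[C:4](=[C:3]=O)/[C:1](C)=[CH:6]\C(F)(F)F`. The ring is gone, and the same four carbons form an open chain running C6, C1, C4, C3, with the oxygen at its end. C3 is doubly bonded to both C4 and the oxygen, which makes up the ketene unit. C4 has its methyl group and is joined to C1 by a single bond. C1 has its methyl group and is doubly bonded to C6, which has its hydrogen and its trifluoromethyl group. The product is drawn with one fixed geometry about that double bond, the trifluoromethyl group on the same side as C4.

Bond by bond, the account is short. C3-C6 breaks, and this is the one bond lost outright; that is what opens the ring. C3-C4 rises to a double bond. C1-C6 rises to a double bond. C4-C1 drops to a single bond. No new link appears between atoms that were apart, and the methyl groups, the trifluoromethyl group, the hydrogen and the oxygen stay on the same carbons on both sides. All four changes belong to this one drawn step, and they all run around the same four carbons.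

How far a bond has come means the share that it has made of its change in Wiberg bond order between the path's two ends; energies are electronic, at B3LYP-D3(BJ)/def2-SVP, in the gas phase, counted from the minimum at the reactant end of the path. 28.6 kcal/mol is the barrier, +7.7 kcal/mol the reaction energy. The saddle point in numbers: C3-C6 2.22 Å (bond order 0.33). The breaking bond has come 67% of its way at the saddle point; the 632 steps of its class computed alike show a median of 59%, eight of ten between 56% and 63%: this step lies over the upper end of that span. Halved at the median of their reaction energies, -1.5 kcal/mol, these steps show a median of 58% at the saddle points of the half with the lower reaction energies and of 60% in the other half: in this class the bonds have come less far at the saddle points of the steps with the lower reaction energies; this step is of the half with the higher reaction energies. Beside two other classes computed alike, from the most downhill on, each with its median reaction energy and the median of how far the bonds have come at its saddle points: a 1,3-dipolar cycloaddition of a nitrile oxide to an alkyne, 118 steps: -76.2 kcal/mol, 18%; a transfer of two hydrogens from an amine borane to a carbonyl group, 97 steps: -15.3 kcal/mol, 38%; this step's class, 632 steps: -1.5 kcal/mol, 59%. On a next step of this step's class allow for 4 points to either side of the class's median: eight of ten or more of its steps lie within that; less far the lower that next step's reaction energy.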